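Trace the step `CC/[CH:3]=[N+:2](/C)[CH2-:1].CCO[C:8]#[CH:4]>>CCO[C:8]1=[CH:4][CH2:1][N:2](C)[C@@H:3]1CC` from the reactant end of its path to the product end, and say where its transition state lies.

The ring in which the bonds change has five atoms: C1, N2, C3, C8 and C4. Three of them belong to `[CH2-:1]/[N+:2](C)=[CH:3]\CC`. C1 is a methylene end with a formal negative charge, N2 carries a methyl group and a formal positive charge, and C3, double-bonded to N2, carries an ethyl group and a hydrogen. The other two are the triply bonded carbons of `[CH:4]#[C:8]OCC`: C8 carries the ethoxy group and C4 a hydrogen. The step drawn here, read from left to right, is a 1,3-dipolar cycloaddition of an azomethine ylide to an alkyne.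

Two bonds form, C3-C8 and C1-C4. C3-N2 drops to a single bond. C8-C4 is triple on the left of the arrow and double on the right, and the ethoxy group stays on C8. The drawn product `CCO[C:8]1=[CH:4][CH2:1][N:2](C)[C@@H:3]1CC` has a five-membered ring. Its ring runs from N2 to C3, on to C8 and C4, then through C1 back to N2. The formal charges are gone on that side of the arrow: N2 has three single bonds, to C1, to C3 and to its methyl group. C3 now has four single bonds, to N2, to C8, to the ethyl group and to a hydrogen.

Barriers are counted from the complex of the two partners; unless something else is named they are given in electronic energy, in the gas phase, at B3LYP-D3(BJ)/def2-SVP. The bond orders are of Wiberg's kind, in the IAO basis.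

The pairs of atoms to watch are C3 with C8 and C1 with C4: at 1% of the stretch of the path in which the bonds change the electronic energy at B3LYP-D3(BJ)/def2-SVP in the gas phase is 1.8 kcal/mol above the complex of the two partners, with C3-C8 at 2.71 Å (bond order 0.06), C1-C4 at 2.98 Å (0.06).

Where does the transition state lie? The transition state comes at 24% of the stretch of the path in which the bonds change.

How high is the barrier? The calculation finds a barrier of 3.3 kcal/mol in electronic energy above the complex of the two partners at B3LYP-D3(BJ)/def2-SVP in the gas phase. Beside it stands a barrier of 4.5 kcal/mol in electronic energy above the complex of the two partners at ωB97M-V/def2-TZVP//B3LYP-D3(BJ)/def2-SVP in the gas phase.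

How far have the two forming bonds changed at the transition state? At the transition state the two forming bonds stand, on average, at 16% of their change in bond order; under 40% counts as early and over 60% as late, so it is early; the per cent of the stretch measures something else, the place on the way. Along the path the bonds change in one stage.

C3-C8 and C1-C4 are the bonds to read again: at 97% of the stretch of the path in which the bonds change the electronic energy at B3LYP-D3(BJ)/def2-SVP in the gas phase is 68.7 kcal/mol below the complex of the two partners, with C3-C8 at 1.56 Å (bond order 0.94), C1-C4 at 1.69 Å (0.94).

The path goes on beyond the point at 97% of that stretch: the energy there is still 19.8 kcal/mol above the minimum at the product end of the path. The calculation gives the step a reaction energy in electronic energy between the minima at the two ends of the path at B3LYP-D3(BJ)/def2-SVP in the gas phase that comes to -88.5 kcal/mol.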